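`FC(F)[CH2:8][OH:9].C1C[C:5](=[O:1])C1>>FC(F)[CH:8]=[O:9].C1C[CH:5]([OH:1])C1`

`c1coc([CH2:8][OH:9])n1.C1C[C:5](=[O:1])C1>>c1coc([CH:8]=[O:9])n1.C1C[CH:5]([OH:1])C1`

Read from left to right, both reactions drawn here are of one class: each is an uncatalysed transfer of two hydrogens from an alcohol to a carbonyl group.

Same in both the difluoromethyl member and the oxazol-2-yl member: the ketone, cyclobutanone, a four-membered carbon ring with carbonyl carbon C5 double-bonded to O1. Same too is the reacting end of the alcohol: a carbon C8 bearing the hydroxyl oxygen O9, with H9 on O9 and H8 on C8. Two bonds break, H8-C8 and O9-H9. Two bonds form, H8-C5 and H9-O1. C8-O9 rises to a double bond and C5-O1 drops to a single bond. The one thing changed is the group on C8. In the difluoromethyl member it is a carbon carrying two fluorines and one hydrogen. In the oxazol-2-yl member it is a five-membered oxazole ring, joined through the ring carbon that stands between its oxygen and its nitrogen. Either group is bonded straight to C8, a reacting atom, the carbon end of the breaking H8-C8 bond; no bond inside the group forms or breaks. Products: cyclobutanol in both, with the former H8 on C5 and the former H9 on O1, plus an aldehyde that keeps the changed group on its carbonyl carbon C8.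

For either member a barrier is the height above the separated molecules; the barriers are told in electronic energy, all of them at B3LYP-D3(BJ)/def2-SVP; gaps of 1.0 kcal/mol or less are left uncalled; the energies in both media rest on the geometries optimised in the gas phase.

In the gas phase, the difluoromethyl member has a barrier of 24.8 kcal/mol and the oxazol-2-yl member one of 23.5 kcal/mol; the gap is 1.3 kcal/mol, and the lower barrier is the oxazol-2-yl member's.

In a conductor-like polarizable continuum model of acetonitrile the calculation gives 27.6 kcal/mol for the difluoromethyl member and 24.7 kcal/mol for the oxazol-2-yl member; between the two lies a gap of 2.9 kcal/mol, the oxazol-2-yl member being the lower.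

Going from the gas phase to the conductor-like model of acetonitrile, the barrier of the difluoromethyl member moves by +2.8 kcal/mol, that of the oxazol-2-yl member by +1.2 kcal/mol; taken as the oxazol-2-yl member's barrier less the difluoromethyl member's, the gap is -1.3 kcal/mol in the gas phase and -2.9 kcal/mol in the conductor-like model of acetonitrile, a move of 1.6 kcal/mol.

For the 250 pairs counted in this class, which 226 reactions make up, the sizes of the moves have these medians: 2.4 kcal/mol for a barrier, 0.4 kcal/mol for a gap; for eight of ten gaps the move is 0.9 kcal/mol or less; where the gap is called in the gas phase, in 136 pairs, the order holds in the conductor-like model of acetonitrile in 111, turns in none and is too close to call in 25; this pair is one of those counted.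

For a further pair of this class, what the gap is in the gas phase serves as the estimate in the conductor-like model of acetonitrile, and 0.9 kcal/mol is what eight of ten keep within; a barrier by itself moves by 2.4 kcal/mol in the median, at least twice as far as a gap (0.4 kcal/mol); what is counted is how the change of medium carries through a pair, not the error of the continuum model.

With 1.6 kcal/mol, the move of this pair's gap lies beyond the 0.9 kcal/mol that eight of ten keep; the pair's order holds: the oxazol-2-yl member has the lower barrier in the gas phase and in the conductor-like model of acetonitrile.

How often such an estimate holds was counted on some computed cases of the class; for further cases it may hold less often.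

The gas-phase barriers are better taken from ωB97M-V/def2-TZVP, which on the same geometries gives 34.6 kcal/mol for the difluoromethyl member and 33.1 kcal/mol for the oxazol-2-yl member.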